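`[H]/N=C\[N:3](N)[CH2:1][CH3:5]`

Three groups sit on N3 of `[H]/N=C\[N:3](N)[CH2:1][CH3:5]`: an ethyl group, an amino group, and a carbon that bears one hydrogen and is double-bonded to a nitrogen with a hydrogen of its own. The reacting atoms lie at the near end of the ethyl group and in the rest of it: C1 is the methylene carbon, bonded to N3, and C5 is the methyl carbon. The step as drawn is `[H]/N=C\[N:3](N)[CH2:1][CH3:5]>>[H]/N=C\[N+:3](N)=[C-:1]\[H].[CH4:5]`. The bonds that change in this step: a carbon-hydrogen bond forms, a carbon-carbon bond breaks, a carbon-hydrogen bond breaks and a carbon-nitrogen single bond becomes a double bond; the members of its class, steps that start from one molecule, drawn from two public data sets and recomputed here, share this pattern. Membership goes by the changing bonds and by which of them share an atom, not by what else the molecule bears; the largest member has 10 non-hydrogen atoms. The starting material is one neutral molecule with no formal charges. C1 carries two hydrogens, H1 among them, and is bonded to N3 and C5. C5 carries three hydrogens and is bonded to C1 alone. N3 bears no hydrogen and has three single bonds in the drawing. In this step C1-C5 breaks, C1-H1 breaks and C5-H1 forms. At the saddle point C1, C5 and H1 form a three-membered ring, and N3 lies outside it. One molecule gives two. One product is methane, with H1 as the fourth hydrogen on C5. In the other, C1-N3 rises to a double bond, C1 now bears one hydrogen and a formal negative charge, and N3 bears a formal positive charge. The two barriers are taken from the minimum at the reactant end of the path; one level serves throughout, B3LYP-D3(BJ)/def2-SVP, for geometries and harmonic frequencies too; free energies are for an ideal gas at 1 atm, 298.15 K; in this class one molecule passes through the saddle point. A Gibbs free energy of activation adds to the electronic barrier the changes in zero-point energy, thermal enthalpy and, times minus the temperature, entropy. For this step the calculation gives 79.3 kcal/mol in electronic energy and 73.7 kcal/mol in free energy: its correction is -5.6 kcal/mol. By itself the entropy term is -0.8 kcal/mol: on one molecule's way to the saddle point, translation and nearly all rotation stay as they were. 89 of this class's steps give a median correction of -5.5 kcal/mol; their middle four fifths span -6.4 kcal/mol to -4.3 kcal/mol; the step told here lies inside that range. With 5.5 kcal/mol taken off, the electronic barrier met the barrier in free energy within 1.2 kcal/mol in at least four of five counted steps; the same serves for a further step of the class. The rule's answer for this step is 73.8 kcal/mol, the calculated barrier 73.7 kcal/mol; they part by 0.1 kcal/mol: inside the margin.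

How often such an estimate holds was counted on some computed cases of the class; for further cases it may hold less often.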